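`C[C:8](=O)[C@@:2]1(C)[CH:7]=[CH:1][C:5](c2ccccn2)=[CH:9]1`

Two bonds have to be made or broken here, C8-C9 and C8-C2, and you find both in this reaction: `C[C:8](=O)[C@@:2]1(C)[CH:7]=[CH:1][C:5](c2ccccn2)=[CH:9]1>>C[C:8](=O)[C@H:9]1[C:2](C)=[CH:7][CH:1]=[C:5]1c1ccccn1`. The step drawn here, read from left to right, is a [1,5]-sigmatropic shift of an acyl group around a cyclopentadiene ring. What are you looking at on the left? The reactant has a ring of five carbons, running C2, C7, C1, C5, C9 and back to C2. Its two double bonds are C1-C7 and C9-C5, joined through the single bond C5-C1. C2 is the one saturated ring carbon, and it is a stereocentre. It has four carbon neighbours: C7 and C9 in the ring, a methyl carbon, and C8. What is C8? It is the carbonyl carbon of the acyl group, double-bonded to oxygen and carrying a methyl group of its own. C5 carries a pyridine ring, attached through the carbon next to the pyridine nitrogen. C1, C7 and C9 each carry one hydrogen.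

Where does the acyl group end up? C2 and C9 are neighbours in the ring, and C8 passes from the one to the other: C8-C2 breaks and C8-C9 forms. In the same step, C2-C7 and C5-C1 each rise to a double bond, while C9-C5 and C1-C7 each drop to a single bond. What is new in the product? C9 is now the saturated ring carbon and the stereocentre, bearing the acyl group and one hydrogen. C2 bears its methyl group on the new double bond C2-C7, and C5 bears the pyridine ring on the new double bond C5-C1.

Gas phase, electronic energies, barriers from the reactant at its lowest located minimum; the geometries come from B3LYP-D3(BJ)/def2-SVP. From B3LYP-D3(BJ)/def2-SVP to B3LYP-D3(BJ)/def2-TZVP this step's barrier goes from 17.7 kcal/mol to 18.2 kcal/mol: by +0.5 kcal/mol. For that change the class's median is +0.3 kcal/mol over 60 steps computed alike; eight of ten lie between -0.4 kcal/mol and +1.1 kcal/mol; this step lies inside that span. The class's median move, +0.3 kcal/mol, is small: what counts on a next step of this class computed alike is the allowance: the barrier at B3LYP-D3(BJ)/def2-SVP with the median added came within 0.8 kcal/mol of the barrier at B3LYP-D3(BJ)/def2-TZVP in eight of ten or more of these steps. For this step too the sum came within the allowance: 18.0 kcal/mol, 0.2 kcal/mol from its barrier at B3LYP-D3(BJ)/def2-TZVP.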